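What can I read off this step from its two structures alone, atom by atom?

Start with the groups at the reacting atoms in the reaction as drawn, `COC(=O)C[N:4]=[N+:8]=[N-:7].FC(F)(F)[C:2]#[N:3]>>COC(=O)C[n:4]1[n:8][n:7][n:3][c:2]1C(F)(F)F`. N4 carries a methylene carbon, and that carbon carries a methyl ester group. C2 carries a trifluoromethyl group, and N3 has C2 as its sole partner. As drawn, from left to right, this step is a 1,3-dipolar cycloaddition of an organic azide to a cyano group.

On the left stand two molecules. The azide, `COC(=O)C[N:4]=[N+:8]=[N-:7]`, has the chain N4, N8, N7, with a positive formal charge drawn on N8 and a negative one on N7. The other molecule, `[N:3]#[C:2]C(F)(F)F`, holds C2 and N3 in its cyano group. On the right stands one molecule, `COC(=O)C[n:4]1[n:8][n:7][n:3][c:2]1C(F)(F)F`, with a five-membered ring of four nitrogens and one carbon and with neither formal charge drawn. The new bonds on the product side are N4-C2 and N7-N3, which join the two ends of the azide chain to the two atoms of the cyano group. As drawn, no bond is gone and no atom leaves its partner. C2-N3, drawn triple on the left, is a ring bond on the right.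

Electronic energies in the gas phase are used throughout; the two levels differ in how the energy is computed, not in the structures: the geometries are those of B3LYP-D3(BJ)/def2-SVP; reaction energies are differences between the separate, relaxed molecules of the two sides. This step's reaction energy is -33.0 kcal/mol at B3LYP/def2-SVP and -39.1 kcal/mol at B3LYP-D3(BJ)/def2-SVP: a shift of -6.1 kcal/mol. Within the class, over 31 counted steps, the same change of level shifts the reaction energy by -6.8 kcal/mol in the median, by -8.5 kcal/mol to -5.7 kcal/mol in eight of ten; among those counted, this step lies inside that span. With a further step of this class in hand, the reaction energy at B3LYP-D3(BJ)/def2-SVP is estimated as the one at B3LYP/def2-SVP less 6.8 kcal/mol, usually to within 1.7 kcal/mol, that span's farthest reach from its median; what the margin covers is the shift's spread among the counted steps, not the error of either level. Worked on this step, -33.0 kcal/mol less 6.8 kcal/mol makes -39.8 kcal/mol; at B3LYP-D3(BJ)/def2-SVP the calculation gives -39.1 kcal/mol; the difference, 0.7 kcal/mol, is inside the margin; without the median shift the two values lie 6.1 kcal/mol apart.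

How often such an estimate holds was counted on some computed cases of the class; for further cases it may hold less often.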